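`COC(=O)[C:5]#[N+:4][N-:6]C.COCC[C:7]#[CH:2]`

Start with the drawing. C5 carries the ester group and N6 carries a methyl group, with N4 between them. On the other partner, C2 bears only a hydrogen and C7 carries a chain that ends in a methyl ether. The reaction as drawn is `COC(=O)[C:5]#[N+:4][N-:6]C.COCC[C:7]#[CH:2]>>COCC[c:7]1[c:5](C(=O)OC)[n:4][n:6](C)[cH:2]1`. The step drawn here, read from left to right, is a 1,3-dipolar cycloaddition of a nitrile imine to an alkyne. Two bonds form, C5-C7 and N6-C2, and the ring they close holds five atoms: C5, N4, N6, C2 and C7.

The forecaster reasoned that two pi bonds would be traded for two sigma bonds and that the charge-separated dipole would be lost. It concluded that the new ring should make the step strongly downhill. It reasoned that the ester group should make C5 a good electrophilic partner, and that C2 would be the more nucleophilic end of the alkyne. The forecaster judged that pairing C5 with C7 and N6 with C2 would be the less favoured orientation, with the ester group and the chain coming close in the approach. It expected the barrier to sit somewhat above that of the other orientation. The forecaster argued that a reactive dipole of this kind should still add readily.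

Now the calculation. What follows is electronic energy at ωB97M-V/def2-TZVP on geometries from B3LYP-D3(BJ)/def2-SVP in the gas phase, with each barrier counted from the separated molecules, wherever nothing else is named. The saddle point stands at a 9.5 kcal/mol barrier at ωB97M-V/def2-TZVP//B3LYP-D3(BJ)/def2-SVP in the gas phase, in electronic energy, above the separated molecules. The blind forecast of 14.0 kcal/mol for the barrier in electronic energy above the separated molecules at ωB97M-V/def2-TZVP//B3LYP-D3(BJ)/def2-SVP in the gas phase lies 4.5 kcal/mol over the calculated value.

Next come the other kinds of energy for the same saddle point. Zero-point energy brings a 10.3 kcal/mol barrier at ωB97M-V/def2-TZVP//B3LYP-D3(BJ)/def2-SVP in the gas phase, in electronic energy with zero-point energy, above the separated molecules. Enthalpy brings a 10.0 kcal/mol barrier at ωB97M-V/def2-TZVP//B3LYP-D3(BJ)/def2-SVP in the gas phase, in enthalpy, above the separated molecules.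

The free energy of activation is the gap in free energy between the saddle point and its starting molecules, the quantity that enters a rate expression.

The harmonic treatment gives a 22.7 kcal/mol barrier at ωB97M-V/def2-TZVP//B3LYP-D3(BJ)/def2-SVP in the gas phase, in free energy (harmonic, 1 atm), above the separated molecules. The low-mode treatment gives a 23.7 kcal/mol barrier at ωB97M-V/def2-TZVP//B3LYP-D3(BJ)/def2-SVP in the gas phase, in free energy (low modes after Grimme, 1 atm), above the separated molecules. The standard state comes last, with a 20.8 kcal/mol barrier at ωB97M-V/def2-TZVP//B3LYP-D3(BJ)/def2-SVP in the gas phase, in free energy (harmonic, 1 M), above the separated molecules and a 21.8 kcal/mol barrier at ωB97M-V/def2-TZVP//B3LYP-D3(BJ)/def2-SVP in the gas phase, in free energy (low modes after Grimme, 1 M), above the separated molecules.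

Now the level of theory. Keeping the structures of the saddle point and of the minima on both sides as B3LYP-D3(BJ)/def2-SVP gave them, the barrier in electronic energy above the separated molecules in the gas phase is 5.2 kcal/mol at B3LYP-D3(BJ)/def2-SVP, 3.8 kcal/mol at B3LYP-D3(BJ)/6-31G(d), 7.8 kcal/mol at M06-2X/6-31G(d), 8.3 kcal/mol at ωB97X-D/def2-SVP and 9.5 kcal/mol at ωB97M-V/def2-TZVP. Taken one at a time, in electronic energy in the gas phase, the change from B3LYP-D3(BJ)/def2-SVP to B3LYP-D3(BJ)/6-31G(d)//B3LYP-D3(BJ)/def2-SVP lowers the barrier, counted from the separated molecules, by 1.4 kcal/mol. In electronic energy in the gas phase, the change from B3LYP-D3(BJ)/def2-SVP to M06-2X/6-31G(d)//B3LYP-D3(BJ)/def2-SVP raises the barrier, counted from the separated molecules, by 2.6 kcal/mol. In electronic energy in the gas phase, the change from B3LYP-D3(BJ)/def2-SVP to ωB97X-D/def2-SVP//B3LYP-D3(BJ)/def2-SVP raises the barrier, counted from the separated molecules, by 3.1 kcal/mol.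

That leaves where the step leads. The step has a reaction energy of -109.2 kcal/mol at ωB97M-V/def2-TZVP//B3LYP-D3(BJ)/def2-SVP in the gas phase, in electronic energy, between the minima at the two ends of the path. It also has a reaction energy of -105.3 kcal/mol at B3LYP-D3(BJ)/def2-SVP in the gas phase, in electronic energy, between the minima at the two ends of the path. The two sides show a reaction energy of -116.1 kcal/mol at ωB97M-V/def2-TZVP//B3LYP-D3(BJ)/def2-SVP in the gas phase, in electronic energy, between the separate, relaxed molecules of the two sides. The blind forecast of -83.0 kcal/mol for the reaction energy in electronic energy between the separate, relaxed molecules of the two sides at ωB97M-V/def2-TZVP//B3LYP-D3(BJ)/def2-SVP in the gas phase lies 33.1 kcal/mol over the calculated value.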